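Start with the drawing: `C[N-:9][N+:7]#[C:5]C#N.FC(F)(F)[N:3]=[CH2:8]>>C[N:9]1[N:7]=[C:5](C#N)[N:3](C(F)(F)F)[CH2:8]1`. On the left, a methyl group sits on N9, which carries the formal negative charge. The central N7 carries a formal positive charge and no group of its own, and C5 bears a cyano group. In the other molecule, a trifluoromethyl group sits on N3, and C8 is a plain methylene end with two hydrogens.

The step drawn here, read from left to right, is a 1,3-dipolar cycloaddition of a nitrile imine to an imine. Partner A is `C[N-:9][N+:7]#[C:5]C#N`, which bears C5, N7 and N9, and partner B is `[CH2:8]=[N:3]C(F)(F)F`, which bears N3 and C8.

Reading across the arrow, two bonds form, C5-N3 and N9-C8, and the product is a five-membered ring. The cyano group stays on C5, and the trifluoromethyl group stays on N3, so those two substituents end up on neighbouring ring atoms. The N3-C8 double bond drops to a single bond, and C5-N7 ends as a double bond in the ring. That leaves some practical questions. How close do the reacting atoms get at the transition state? How far have the new bonds come there? Which partner hands charge to the other? What does it cost to bend each one into shape, how high is the climb, and where does the step end?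

Take the distances to begin with. The optimised structure has C5-N3 at 2.32 Å and N9-C8 at 2.18 Å at the transition state. The finished ring has a C5-N3 distance of 1.43 Å at the product end of the path and an N9-C8 distance of 1.46 Å.

For progress, distances need a companion measure. The bond orders are of Wiberg's kind, in the IAO basis and the charges are IAO charges, at B3LYP-D3(BJ)/def2-SVP. The calculation finds a C5-N3 bond order of 0.20 at the transition state and an N9-C8 bond order of 0.28. The old framework shows a C5-N7 bond order of 1.99 and an N3-C8 bond order of 1.64. The two forming bonds have made 24% of their change in bond order on average. Placing that point on the path, this is an early transition state. The path has a single stage, with a synchronicity of 0.83 at the transition state.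

Now the question of charge. Partner A has given up 0.10 e of charge at the transition state, and partner B has taken up 0.10 e of charge at the transition state.

Energies come next. What follows is enthalpy at ωB97M-V/def2-TZVP on geometries from B3LYP-D3(BJ)/def2-SVP in the gas phase, with each barrier counted from the complex of the two partners, wherever nothing else is named. Bending the two molecules into shape has its price, and the electronic distortion energy of partner B at B3LYP-D3(BJ)/def2-SVP in the gas phase, 4.4 kcal/mol, is smaller than that of partner A, 11.7 kcal/mol. Set against that cost is an electronic interaction energy of -14.2 kcal/mol between the two distorted partners at the transition state at B3LYP-D3(BJ)/def2-SVP in the gas phase.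

The climb itself comes out as a barrier of 9.5 kcal/mol at ωB97M-V/def2-TZVP//B3LYP-D3(BJ)/def2-SVP in the gas phase, in enthalpy, above the complex of the two partners. The step closes with a reaction energy of -56.3 kcal/mol at ωB97M-V/def2-TZVP//B3LYP-D3(BJ)/def2-SVP in the gas phase, in enthalpy, between the minima at the two ends of the path.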